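`CO/[CH:4]=[CH:7]\[CH:5]=[CH2:3].FC(F)[CH:1]=[O:9]>>CO[C@@H:4]1[CH:7]=[CH:5][CH2:3][C@H:1](C(F)F)[O:9]1`

`Cl/[CH:4]=[CH:7]\[CH:5]=[CH2:3].FC(F)[CH:1]=[O:9]>>FC(F)[C@H:1]1[CH2:3][CH:5]=[CH:7][C@@H:4](Cl)[O:9]1`

The two reactions shown share their class: either one, taken from left to right as drawn, is a hetero-Diels-Alder reaction of a diene with a heterodienophile.

One group separates the two reactions: the methoxy member carries a methoxy group on C4, and the chloro member carries a chloro group there. The left-hand side of each reaction holds two molecules. One is an open-chain diene running C3, C5, C7, C4, with C3 as a methylene end and the varied group on the opposite end. The other is an aldehyde with C1 doubly bonded to O9 and a difluoromethyl group on C1. The right-hand side holds one molecule, a six-membered ring of C1, C3, C5, C7, C4 and O9.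

The bond changes are the same in both members. Two new bonds form, C3-C1 and C4-O9, and they close the ring. C5-C7 rises to a double bond. Each of C3-C5, C7-C4 and C1-O9 drops to a single bond. The changed group sits directly on C4, an atom whose bonds change, on both sides of the reaction. On the left-hand side, C4 is an end carbon of the diene; on the right-hand side, it is the ring carbon bonded to O9.

The four numbers rest on the structures optimised at B3LYP-D3(BJ)/def2-SVP; lower means more negative or less positive, and a lower member is named only where the two differ by more than 1.0 kcal/mol; only the level changes; the reaction energies stay electronic and in the gas phase; right-hand side less left-hand side, taken between the separate, relaxed molecules of the two sides: that is either member's reaction energy.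

The reaction energies at B3LYP/def2-SVP are -31.4 kcal/mol (the methoxy member) and -27.1 kcal/mol (the chloro member); the difference comes to 4.3 kcal/mol, and the lower value belongs to the methoxy member.

At B3LYP-D3(BJ)/def2-SVP, -38.9 kcal/mol is computed as the reaction energy of the methoxy member, -33.9 kcal/mol as that of the chloro member: the methoxy member is lower in reaction energy by 5.0 kcal/mol.

Run the chloro member's reaction forwards and the methoxy member's backwards, on paper: the energy of that exchange is the chloro member's reaction energy less the methoxy member's.

As the level changes, the methoxy member's reaction energy shifts by -7.5 kcal/mol, the chloro member's by -6.8 kcal/mol; the difference was +4.3 kcal/mol and becomes +5.0 kcal/mol: a change of 0.7 kcal/mol.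

In this class, where 1,499 pairs of 1,358 reactions are counted, by size, reaction energies shift by 6.8 kcal/mol in the median and differences change by 0.4 kcal/mol; eight in ten differences change by no more than 1.3 kcal/mol; for the 1,148 pairs that can be ranked at B3LYP/def2-SVP, the ranking at B3LYP-D3(BJ)/def2-SVP is the same in 1,013, reversed in 6 and too close to call in 129; this pair was itself counted for the class.

On a further pair from this class, the difference at B3LYP/def2-SVP is kept as the estimate at B3LYP-D3(BJ)/def2-SVP, with 1.3 kcal/mol either way covering eight cases out of ten; the ranking is kept in 1,013 of 1,148 ranked pairs; one reaction energy alone shifts by 6.8 kcal/mol in the median, at least double the 0.4 kcal/mol of a difference; the 1.3 kcal/mol reflects how the differences scatter, not how accurate either level is.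

In this pair the difference changes by 0.7 kcal/mol, within the rule's 1.3 kcal/mol; the ranking is the same both times: the methoxy member lies lower at B3LYP/def2-SVP and at B3LYP-D3(BJ)/def2-SVP.

How often such an estimate holds was counted on some computed cases of the class; for further cases it may hold less often.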